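`[CH2:6]=[S+:7][O-:1].FC(F)[C:5]1=[CH:3]CCC1`

Two bonds to make, C6-C5 and O1-C3, and what to break: that is the question put by `[CH2:6]=[S+:7][O-:1].FC(F)[C:5]1=[CH:3]CCC1>>FC(F)[C@@:5]12CCC[C@@H:3]1[O:1][S:7][CH2:6]2`.

The step drawn here, read from left to right, is a 1,3-dipolar cycloaddition of a sulfine (a thiocarbonyl oxide) to an alkene. The ring that holds the reacting double bond sits under the dipole's middle atom, and the group on that ring's reacting carbon points away from that atom.

What are the two molecules on the left? The sulfine is a chain of three atoms: the methylene carbon C6 is double-bonded to S7, which bears a formal positive charge, and S7 is joined to O1, which bears a formal negative charge. The alkene is a cyclopentene, and its ring double bond is C5-C3.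

What sits at the reacting carbons? C6 carries two hydrogens. C5 carries a difluoromethyl group and a ring methylene; C3 carries one hydrogen and a ring methylene.

What stands on the right? One molecule with no formal charges, made of two rings of five atoms that share C5-C3. The new ring runs through C5, C3, O1, S7 and C6.

What is broken? No pair of atoms comes apart as drawn: C6-S7 drops to a single bond, and C5-C3 drops to a single bond.

How do the reacting carbons end up? C5 is bonded to four carbons, C3 to O1, two carbons and a hydrogen, and the product is drawn with a defined configuration at both.

Electronic energies in the gas phase are used throughout; the geometries come from B3LYP-D3(BJ)/def2-SVP and stay the same at both levels; each reaction energy is taken between the separate, relaxed molecules of the two sides.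

This step's reaction energy is -41.2 kcal/mol at B3LYP/def2-SVP and -49.8 kcal/mol at B3LYP-D3(BJ)/def2-SVP; that is a shift of -8.6 kcal/mol.

Over 512 counted steps of this class, the median shift is -9.6 kcal/mol, with eight of ten between -11.6 kcal/mol and -7.4 kcal/mol; this step is not among those counted; it lies inside that span.

For a further step of this class, the class's rule gives that step's reaction energy at B3LYP-D3(BJ)/def2-SVP as the one at B3LYP/def2-SVP less 9.6 kcal/mol, allowing 2.2 kcal/mol, as far as that span reaches from the median; such a margin covers the move from one level to the other and says nothing of the error left at the second.

On this step: -41.2 kcal/mol less 9.6 kcal/mol gives -50.8 kcal/mol, where B3LYP-D3(BJ)/def2-SVP gives -49.8 kcal/mol, 1.0 kcal/mol away, inside the margin. The def2-SVP basis is too small for the bonds of oxidised sulfur. For steps of this kind the more reliable ωB97M-V/def2-TZVP puts the reaction energy about 8 kcal/mol higher than B3LYP-D3(BJ)/def2-SVP does, which would make it about -42 kcal/mol for this step.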